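A chemist with only the drawings has a fair amount to go on and also a clear limit. The forecaster saw the structures, the bonds that change, the level of theory and the medium, and it saw no number from the calculation. The step as drawn is `C1CC[CH:1]=[N+:8]([O-:7])C1.C/[CH:3]=[CH:4]\C(F)(F)F>>C[C@H:3]1[C@H:1]2CCCC[N:8]2[O:7][C@H:4]1C(F)(F)F`. As drawn, from left to right, this step is a 1,3-dipolar cycloaddition of a nitrone to an alkene. Partner A is `[O-:7][N+:8]1=[CH:1]CCCC1`, which bears C1, O7 and N8, and partner B is `C/[CH:3]=[CH:4]\C(F)(F)F`, which bears C3 and C4.

Partner A is a six-membered ring with C1 double-bonded to N8, and O7 hangs on N8. In partner B, C3 carries a methyl group and C4 carries a trifluoromethyl group. Two bonds form, C1-C3 and O7-C4, so a five-membered ring closes onto the six-membered one. C1-N8 drops to a single bond, and so does C3-C4.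

From the structures one would expect the trifluoromethyl group to pull density from C4. The forecaster reasoned that this should draw O7 in toward C4. It expected the methyl group on C3 to slow bond formation at that end. The forecaster concluded that the two forming bonds would be of fairly similar length, with C1-C3 slightly the shorter of the pair. The forecaster pictured both bonds well above their final lengths at the transition state, with the ring far from closed. It concluded that the transition state would be central. For the barrier, the forecaster judged the alkene to be electron-poor yet not strongly activated. It thought the cyclic nitrone would lose little conjugation on reaction. From such points the forecaster inferred a figure for the barrier.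

Now to the computed path. In the calculation, the path has a single stage. The optimised transition state has C1-C3 measuring 2.09 Å at the transition state. The forecast of 2.15 Å for C1-C3 was 0.06 Å too long, which counts as a hit. At the other end of the new ring the same structure has O7-C4 measuring 2.01 Å. The forecast of 2.25 Å for O7-C4 was 0.24 Å too long. The guess that C1-C3 would be the shorter of the two forming bonds did not hold: O7-C4 is the shorter. In the finished ring the two bonds come to C1-C3 measuring 1.57 Å at the product end of the path and O7-C4 measuring 1.43 Å.

Lengths are one measure of progress, and bond orders are another. Bond orders are Wiberg bond orders in the IAO basis and charges are IAO charges, at B3LYP-D3(BJ)/def2-SVP. The forming bonds carry a C1-C3 bond order of 0.47 at the transition state and an O7-C4 bond order of 0.41. C1-C3 has made 49% of its change in bond order, and O7-C4 has made 42% of its change in bond order. On average the two forming bonds stand at 45% of their change in bond order, with a synchronicity of 0.92 at the transition state. The blind forecast that the transition state would be central holds: this is a central transition state.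

The bonds already present in the partners carry a C1-N8 bond order of 1.29 at the transition state, a C3-C4 bond order of 1.39 and an O7-N8 bond order of 1.21. Some charge moves between the partners as well: partner A has given up 0.05 e of charge at the transition state, and partner B has taken up 0.05 e of charge at the transition state. On the orbitals, the gap from the HOMO of partner B to the LUMO of partner A at B3LYP-D3(BJ)/def2-SVP, 7.4 eV, is larger than the gap from the HOMO of partner A to the LUMO of partner B at B3LYP-D3(BJ)/def2-SVP, 4.9 eV.

What does it cost to distort the two partners into their transition-state shape? Energies are given in electronic energy at ωB97M-V/def2-TZVP//B3LYP-D3(BJ)/def2-SVP in the gas phase and a barrier is counted from the complex of the two partners, unless something else is named. The electronic distortion energy of partner A at B3LYP-D3(BJ)/def2-SVP in the gas phase, 16.9 kcal/mol, is larger than that of partner B, 14.6 kcal/mol. Against that cost stands an electronic interaction energy of -25.0 kcal/mol between the two distorted partners at the transition state at B3LYP-D3(BJ)/def2-SVP in the gas phase. For the whole step the calculation has a -21.3 kcal/mol reaction energy in electronic energy between the minima at the two ends of the path at ωB97M-V/def2-TZVP//B3LYP-D3(BJ)/def2-SVP in the gas phase.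

That leaves the climb itself. One figure for it is a 6.4 kcal/mol barrier in electronic energy above the separated molecules at B3LYP-D3(BJ)/def2-SVP in the gas phase. The second figure is a 19.5 kcal/mol barrier in electronic energy above the complex of the two partners at ωB97M-V/def2-TZVP//B3LYP-D3(BJ)/def2-SVP in the gas phase. The blind forecast of 17.0 kcal/mol for the barrier in electronic energy above the complex of the two partners at ωB97M-V/def2-TZVP//B3LYP-D3(BJ)/def2-SVP in the gas phase was 2.5 kcal/mol too low.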